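Question: in the cycloaddition of a sulfonylated pyrrole with an aldehyde, which of the two paths, exo or endo, has the lower barrier, and what can be said about the two transition states?

Answer: start with the structures. The pyrrole `CS(=O)(=O)n1[cH:3][cH:4][cH:8][cH:1]1` carries a methanesulfonyl group on its nitrogen, and this nitrogen is bonded directly to C3 and to C1, the two ring carbons that react. C3 is bonded to C4, C4 to C8 and C8 to C1, and these four carbons close a five-membered ring with the nitrogen. Each of C3 and C1 bears one hydrogen. The aldehyde `COC(=O)C[CH:2]=[O:6]` brings C2, the carbonyl carbon, doubly bonded to O6. C2 bears one hydrogen and a methylene group, and that methylene carries the methyl ester group. Between C2 and the ester carbonyl stands that one methylene.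

The reaction as drawn is `CS(=O)(=O)n1[cH:3][cH:4][cH:8][cH:1]1.COC(=O)C[CH:2]=[O:6]>>COC(=O)C[C@H:2]1[C@H:3]2N(S(C)(=O)=O)[C@H:1]([CH:8]=[CH:4]2)[O:6]1`. Two bonds form, C3-C2 and C1-O6. C2-O6, C3-C4 and C1-C8 drop to single bonds and C4-C8 rises to a double bond. In the product the nitrogen with its sulfonyl group bridges C3 and C1, and O6 links C1 to C2. The reacting atoms C3, C4, C8, C1, O6 and C2 make up a ring of six atoms at the transition state on both paths.

Where do the paths part? The bonds are the same on both, and the paths go by the names exo and endo. The exo path leads to `COC(=O)C[C@@H:2]1[O:6][C@H:1]2[CH:8]=[CH:4][C@@H:3]1N2S(C)(=O)=O` and the endo path to `COC(=O)C[C@@H:2]1[O:6][C@@H:1]2[CH:8]=[CH:4][C@H:3]1N2S(C)(=O)=O`, two products that differ in their configuration at C3 and C1.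

The forecaster reasoned that the methylene would keep the ester carbonyl from reaching over the diene. It reasoned that no electronic reason for an endo approach would then remain. The forecaster expected that the side chain would press on the diene framework in the endo approach. It thought that the sulfonyl group could rotate away in the exo approach. The forecaster expected that the exo path would have the lower barrier, and it guessed a definite figure for the gap.

The level is ωB97M-V/def2-TZVP//B3LYP-D3(BJ)/def2-SVP in the gas phase, the energies are given in electronic energy and a barrier is counted from the separated molecules, unless something else is named. On the order of the two barriers, the blind forecast that the exo path would have the lower barrier does not hold: the barrier in electronic energy above the separated molecules at ωB97M-V/def2-TZVP//B3LYP-D3(BJ)/def2-SVP in the gas phase on the exo path, 28.3 kcal/mol, is higher than that on the endo path, 24.2 kcal/mol. The blind forecast of 1.5 kcal/mol for the gap by which the exo path would lie below the other, both barriers taken in electronic energy above the separated molecules at ωB97M-V/def2-TZVP//B3LYP-D3(BJ)/def2-SVP in the gas phase, came out 5.6 kcal/mol too large.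

Between the two, the endo path is favoured over the exo path, of the paths computed, and the barrier in electronic energy above the separated molecules at ωB97M-V/def2-TZVP//B3LYP-D3(BJ)/def2-SVP in the gas phase of the endo path lies 4.1 kcal/mol below that of the exo path.

Next come the two products, which share one formula and differ as drawn at C3 and C1. The reaction energy in electronic energy between the separate, relaxed molecules of the two sides at ωB97M-V/def2-TZVP//B3LYP-D3(BJ)/def2-SVP in the gas phase on the exo path, 5.4 kcal/mol, and that on the endo path, 6.0 kcal/mol, are about the same.

Now the two saddle points. For both of them, the bond orders are of Wiberg's kind, in the IAO basis and the charges are IAO charges, at B3LYP-D3(BJ)/def2-SVP. Of the two new bonds, at the exo transition state, C1-O6 is less advanced than C3-C2. The endo path has the same pair, and C3-C2 is further along than C1-O6 at the endo transition state. As for where the saddle points stand on the way from reactants to products, the transition state is late in both paths. Side by side, the two paths are about the same in the share of its change in bond order that C3-C2 has made, the share of its change in bond order that C1-O6 has made, the charge on C3, the charge on C1, the charge on C2 and the charge on O6, all at the transition state.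

A second pair of barriers stands beside the first: the barrier in electronic energy above the separated molecules at B3LYP-D3(BJ)/def2-SVP in the gas phase on the exo path, 24.3 kcal/mol, is higher than that on the endo path, 21.5 kcal/mol.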